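I begin with the frontier orbitals of the two molecules, and partner A is `[cH:7]1cn[c:9](C2CC2)[n:6][n:8]1`, which bears N6, C7, N8 and C9, and partner B is `[CH:4]#[C:3]c1ccc(Cl)cc1`, which bears C3 and C4. For partner A I note the HOMO of partner A at -6.4 eV at B3LYP-D3(BJ)/def2-SVP and the LUMO of partner A at -2.1 eV at B3LYP-D3(BJ)/def2-SVP. For partner B I note the HOMO of partner B at -6.5 eV at B3LYP-D3(BJ)/def2-SVP and the LUMO of partner B at -1.3 eV at B3LYP-D3(BJ)/def2-SVP. Which pairing of orbitals lies closer? The gap from the HOMO of partner A to the LUMO of partner B at B3LYP-D3(BJ)/def2-SVP, 5.0 eV, is larger than the gap from the HOMO of partner B to the LUMO of partner A at B3LYP-D3(BJ)/def2-SVP, 4.5 eV.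

Now I write down the reaction as drawn: `c1n[c:9](C2CC2)[n:6][n:8][cH:7]1.Clc1ccc([C:3]#[CH:4])cc1>>Clc1ccc(-[c:3]2[cH:7]cn[c:9](C3CC3)[cH:4]2)cc1.[N:6]#[N:8]`. As drawn, from left to right, this step is a Diels-Alder reaction of a triazine or pyridazine with an alkyne in which dinitrogen leaves in the same kinetic step. From the saddle point the path followed at this level leads down to the aromatic ring and dinitrogen and passes the bicyclic adduct's geometry without stopping at a minimum.

I read the drawing atom by atom. Partner A is a six-membered ring with three nitrogens. N6 and N8 are neighbours. C9 carries the cyclopropyl group, and C7 carries a hydrogen. C3 and C4 are the two alkyne carbons. C3 carries the chlorophenyl ring, and C4 carries a hydrogen. Two bonds must form: C7-C3 and C9-C4. Two must break: C7-N8 and N6-C9. N6 and N8 stay bonded to each other and leave as dinitrogen. A new six-membered ring remains, with one nitrogen in it.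

So I have my questions. How long are these four bonds at the transition state? How far has each one come? Do the new bonds move ahead of the old ones? How high is the climb?

I take the lengths. The new bonds end up with a C7-C3 distance of 1.40 Å at the product end of the path and a C9-C4 distance of 1.40 Å. At the transition state, C9-C4 at the transition state, 2.07 Å, is shorter than C7-C3, 2.23 Å. The bonds that break begin with a C7-N8 distance of 1.33 Å at the reactant end of the path and an N6-C9 distance of 1.34 Å. At the transition state, C7-N8 at the transition state, 1.38 Å, and N6-C9, 1.40 Å, are about the same.

The saddle point has a single imaginary frequency of 516i cm-1. What does that motion stretch? Of the stretching of the four forming and breaking bonds in the imaginary mode, C9-C4 makes up 55%. Next, of the stretching of the four forming and breaking bonds in the imaginary mode, C7-C3 makes up 42%.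

Now I turn to progress. Charges are IAO charges and bond orders are Wiberg bond orders in the IAO basis, at B3LYP-D3(BJ)/def2-SVP. The bond order of C7-C3 at the transition state, 0.31, is smaller than that of C9-C4, 0.40. The bond order of C7-N8 at the transition state, 1.27, is larger than that of N6-C9, 1.17. C7-C3 has covered 23% of the way to its product bond order at the transition state, and C9-C4 has covered 29% of the way to its product bond order. C7-N8 has covered 15% of the way to its product bond order, and N6-C9 has covered 17% of the way to its product bond order. On average the four forming and breaking bonds stand at 21% of their change in bond order. The alkyne and the nitrogen pair come next, with a bond order of 2.39 for C3-C4 and a bond order of 1.63 for N8-N6.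

What about the sequence? Along the path C9-C4 changes before C7-N8, and along the path C9-C4 changes before N6-C9. Likewise, along the path C7-C3 changes before C7-N8, and along the path C7-C3 changes before N6-C9. The path runs in two stages through a single transition state, with no minimum between them. Where does the saddle point lie between the two ends? This is an early transition state.

I am ready for the energies. What follows is enthalpy at ωB97M-V/def2-TZVP on geometries from B3LYP-D3(BJ)/def2-SVP in the gas phase wherever nothing else is named, with each barrier counted from the separated molecules. The calculation gives a barrier of 24.2 kcal/mol at ωB97M-V/def2-TZVP//B3LYP-D3(BJ)/def2-SVP in the gas phase, in enthalpy, above the separated molecules. Where does the step end? The computed end comes with a reaction energy of -98.3 kcal/mol at ωB97M-V/def2-TZVP//B3LYP-D3(BJ)/def2-SVP in the gas phase, in enthalpy, between the separate, relaxed molecules of the two sides.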